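`CO/[C:8](=[N:9]\C)[N-:5][N+:7]#[C:3]c1ccc(C#N)cc1`

Which bonds have to be made and broken among C3, N5, N7, C8 and N9? You can read that off the step as drawn, `CO/[C:8](=[N:9]\C)[N-:5][N+:7]#[C:3]c1ccc(C#N)cc1>>CO[c:8]1[n:9](C)[c:3](-c2ccc(C#N)cc2)[n:7][n:5]1`. As drawn, from left to right, this step is a ring closure of an N-imidoyl nitrile imine to a 4H-1,2,4-triazole.

What do you have on the left? You have an open chain that carries two formal charges, minus on N5 and plus on N7. C3 and N7 share a triple bond, and C8 and N9 share a double bond. At one end of the chain stands C3, which bears an aryl group: a phenyl ring with a cyano group para to C3. At the other end stands N9, which bears a methyl group. C8 bears a methoxy group.

And on the right? You have one neutral molecule with a five-membered ring, made of three nitrogen atoms and two carbon atoms. Count the atoms and you find the same set on both sides.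

Which bond is new? C3-N9 forms, the one new bond of the step; it joins the two ends of the chain and closes the ring. Does anything break outright? No: write the ring on the right with localised bonds, and every pair of atoms joined on the left is still joined. What is gone is bond order. C8-N9 drops to a single bond. C3-N7 is triple on the left and double on the right. N5-C8, a single bond on the left, rises to a double bond.

In this class one molecule becomes another; both reaction energies are taken between the reactant and the product, each at its lowest located minimum, the reactant side's energy being taken off the product side's; geometries, harmonic frequencies and energies are all computed at B3LYP-D3(BJ)/def2-SVP in the gas phase. For this step the calculation gives a reaction energy of -51.6 kcal/mol in electronic energy and of -49.0 kcal/mol with zero-point energy: its correction is +2.6 kcal/mol. Every vibration keeps some energy even at absolute zero, its zero-point energy, and the correction is the change of that energy; as many molecules leave as entered, and what changes is how stiff the vibrations are. Across all classes, over 17,607 computed steps in which one molecule becomes another (none larger than 26 non-hydrogen atoms), the median of the corrections is 0.0 kcal/mol and four in five fall between -0.9 kcal/mol and +1.9 kcal/mol; without a class to go by, the rule by the count of molecules gives the estimate: the electronic reaction energy itself, with a margin of 1.9 kcal/mol. Taken by itself, this class has 65 counted steps with a median correction of +2.4 kcal/mol, and +2.1 kcal/mol to +2.7 kcal/mol holds four in five; this step's own correction lies inside that range. The reaction energy with zero-point energy of a further step of this class is estimated as its electronic reaction energy plus 2.4 kcal/mol, the margin being 0.3 kcal/mol (how far that range reaches from its median: at least four in five of the counted steps stay within that margin); what the margin covers is the correction's spread, not the error of a reaction energy. Worked on this step, the rule by the count of molecules keeps -51.6 kcal/mol; the calculation has -49.0 kcal/mol; the two lie 2.6 kcal/mol apart, outside the count's margin of 1.9 kcal/mol. Worked with the class's median, -51.6 kcal/mol plus 2.4 kcal/mol comes to -49.2 kcal/mol, which lies 0.2 kcal/mol from the computed -49.0 kcal/mol, inside the class's margin of 0.3 kcal/mol; here the class's rule comes nearer. With the geometries unchanged, a better level, ωB97M-V/def2-TZVP, gives this step an electronic reaction energy of -59.6 kcal/mol.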